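In `CCC[CH2:1][OH:8]`, C1 carries the oxygen O8 with its hydrogen H8, the hydrogen H1 and a propyl chain. In `C[C@@H](Br)[CH:3]=[O:9]`, C3 is double-bonded to O9, and the carbon next to C3 bears a bromine and a methyl group.

The step as drawn is `CCC[CH2:1][OH:8].C[C@@H](Br)[CH:3]=[O:9]>>CCC[CH:1]=[O:8].C[C@@H](Br)[CH2:3][OH:9]`. As drawn, from left to right, this step is an uncatalysed transfer of two hydrogens from an alcohol to a carbonyl group. The hydrogen H1 passes from C1 to C3, and the hydrogen H8 passes from O8 to O9. H1-C3 and H8-O9 form, while H1-C1 and O8-H8 break. C1-O8 rises to a double bond, and C3-O9 drops to a single bond.

How high is the saddle point of this change? And how far does the quoted height move when the kind of energy, the level of theory and the medium change?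

The height needs a convention before it can be given. The setting, unless another is named: electronic energy, ωB97M-V/def2-TZVP//B3LYP-D3(BJ)/def2-SVP, the gas phase, with a barrier measured from the separated molecules. On this footing the calculation finds a barrier of 25.7 kcal/mol at ωB97M-V/def2-TZVP//B3LYP-D3(BJ)/def2-SVP in the gas phase, in electronic energy, above the separated molecules.

What becomes of that figure as the bare electronic energy gives way to other kinds of energy? The zero-point correction leaves a barrier of 23.0 kcal/mol at ωB97M-V/def2-TZVP//B3LYP-D3(BJ)/def2-SVP in the gas phase, in electronic energy with zero-point energy, above the separated molecules. The next kind brings a barrier of 22.3 kcal/mol at ωB97M-V/def2-TZVP//B3LYP-D3(BJ)/def2-SVP in the gas phase, in enthalpy, above the separated molecules. The step then stands at a barrier of 35.3 kcal/mol at ωB97M-V/def2-TZVP//B3LYP-D3(BJ)/def2-SVP in the gas phase, in free energy (harmonic, 1 atm), above the separated molecules. The treatment of the low modes brings a barrier of 36.4 kcal/mol at ωB97M-V/def2-TZVP//B3LYP-D3(BJ)/def2-SVP in the gas phase, in free energy (low modes after Grimme, 1 atm), above the separated molecules.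

One choice remains open within the free energy. The standard state of a free energy for dissolved molecules is the fixed concentration at which each species is taken to be present. With that choice changed, the harmonic treatment gives a barrier of 33.4 kcal/mol at ωB97M-V/def2-TZVP//B3LYP-D3(BJ)/def2-SVP in the gas phase, in free energy (harmonic, 1 M), above the separated molecules. The treatment of the low modes gives a barrier of 34.5 kcal/mol at ωB97M-V/def2-TZVP//B3LYP-D3(BJ)/def2-SVP in the gas phase, in free energy (low modes after Grimme, 1 M), above the separated molecules.

What do other levels of theory make of the same geometries? Level after level on the same structures (the saddle point and the minima on both sides, from B3LYP-D3(BJ)/def2-SVP), the barrier in electronic energy above the separated molecules in the gas phase reads 18.0 kcal/mol at B3LYP-D3(BJ)/def2-SVP, 26.1 kcal/mol at B3LYP/6-31G(d), 21.8 kcal/mol at B3LYP-D3(BJ)/def2-TZVP, 15.7 kcal/mol at PBE0-D3(BJ)/def2-SVP and 25.7 kcal/mol at ωB97M-V/def2-TZVP.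

How does each of these stand against the level that produced the geometry? From B3LYP-D3(BJ)/def2-SVP to B3LYP/6-31G(d)//B3LYP-D3(BJ)/def2-SVP the barrier, counted from the separated molecules, rises by 8.1 kcal/mol; both barriers are in electronic energy in the gas phase. Changing the basis set instead, from B3LYP-D3(BJ)/def2-SVP to B3LYP-D3(BJ)/def2-TZVP//B3LYP-D3(BJ)/def2-SVP the barrier, counted from the separated molecules, rises by 3.8 kcal/mol; both barriers are in electronic energy in the gas phase. Changing the functional, from B3LYP-D3(BJ)/def2-SVP to PBE0-D3(BJ)/def2-SVP//B3LYP-D3(BJ)/def2-SVP the barrier, counted from the separated molecules, falls by 2.3 kcal/mol; both barriers are in electronic energy in the gas phase.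

What does a continuum around the molecules do to the step? With the first solvent, at B3LYP-D3(BJ)/def2-SVP, in electronic energy, a conductor-like polarizable continuum model of acetonitrile in place of the gas phase raises the barrier, counted from the separated molecules, by 2.4 kcal/mol. A second model of that solvent gives the next entry: at B3LYP-D3(BJ)/def2-SVP, in electronic energy, the SMD (solvation model based on density) continuum model of acetonitrile in place of the gas phase raises the barrier, counted from the separated molecules, by 1.7 kcal/mol. With the other solvent, at B3LYP-D3(BJ)/def2-SVP, in electronic energy, a conductor-like polarizable continuum model of toluene in place of the gas phase raises the barrier, counted from the separated molecules, by 1.4 kcal/mol. Its second model closes the series: at B3LYP-D3(BJ)/def2-SVP, in electronic energy, the SMD (solvation model based on density) continuum model of toluene in place of the gas phase moves the barrier, counted from the separated molecules, by 1.0 kcal/mol: the two values count as about the same.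

Where does the step lead, once the two hydrogens have moved and the butanal skeleton carries its new carbonyl group?

The path has a -4.9 kcal/mol reaction energy at B3LYP-D3(BJ)/def2-SVP in the gas phase, in electronic energy, between the minima at the two ends of the path. The step shows a -4.9 kcal/mol reaction energy at ωB97M-V/def2-TZVP//B3LYP-D3(BJ)/def2-SVP in the gas phase, in electronic energy, between the minima at the two ends of the path.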